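Which groups sit at the reacting atoms of this step? The drawing is `CC[C:8]#[N+:6][CH2-:5].C[C:1]#[C:3]c1cc(F)cc(F)c1>>CC[C:8]1=[N:6][CH2:5][C:3](c2cc(F)cc(F)c2)=[C:1]1C`. As drawn, from left to right, this step is a 1,3-dipolar cycloaddition of a nitrile ylide to an alkyne.

What does the nitrile ylide carry? Its carbon C8 bears an ethyl group and is triple-bonded to N6, which has a formal positive charge. N6 is also bonded to C5, a methylene end with a formal negative charge and no substituent beyond its two hydrogens.

What does the alkyne carry? C1 bears a methyl group. C3 bears an aryl ring with two fluorine atoms, both meta to the ring carbon attached to C3. Neither alkyne carbon has a hydrogen.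

Which atoms join? C8-C1 forms between the ethyl-bearing end of the ylide and the methyl-bearing carbon of the alkyne. C5-C3 forms between the methylene end and the aryl-bearing carbon.

What is new in the product? It has a five-membered ring of C8, N6, C5, C3 and C1, and it has no formal charges. The triple bond between C1 and C3 is now drawn as a ring double bond, and N6 is now a ring nitrogen double-bonded to C8. C8 now bears its ethyl group and two ring bonds, C1 its methyl group, C3 its aryl ring, and C5 is a ring methylene joining N6 to C3.

On geometries from B3LYP-D3(BJ)/def2-SVP throughout: electronic energies in the gas phase, with barriers from the complex of the two partners. The barrier of this step: 11.5 kcal/mol at B3LYP-D3(BJ)/def2-SVP; 13.1 kcal/mol at ωB97M-V/def2-TZVP; the move, +1.6 kcal/mol. The 42 steps of its class computed alike show +1.2 kcal/mol in the median for that change, eight of ten between +0.4 kcal/mol and +1.8 kcal/mol: this step lies inside that span. To estimate the barrier at ωB97M-V/def2-TZVP of a next step computed alike, take its barrier at B3LYP-D3(BJ)/def2-SVP, add the median of the class and keep 0.8 kcal/mol as allowance; eight of ten or more of the counted steps lay inside. On this step itself the barrier at B3LYP-D3(BJ)/def2-SVP lies 1.6 kcal/mol from the one at ωB97M-V/def2-TZVP; the median added brings it to 12.7 kcal/mol, 0.4 kcal/mol away: within the allowance. None of the 42 steps counted is this step.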